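The structures of `C[C@@H:1]([C:6]#[CH:2])[O:7][S:9]C>>C[CH:1]=[C:6]=[CH:2][S@:9](C)=[O:7]` show C1 carrying a methyl group, a hydrogen and O7, and joined to C6, the inner carbon of the triple bond C2-C6. C2 carries a hydrogen, and O7 is joined to S9, which carries a methyl group. As drawn, from left to right, this step is a [2,3]-sigmatropic rearrangement of a propargylic sulfenate to an allenyl sulfoxide. Between the two drawings, C2-S9 forms and C1-O7 breaks. C6-C1 rises to a double bond, O7-S9 rises to a double bond, and C2-C6, drawn triple in the reactant, becomes a double bond. At the saddle point the reacting atoms C1, C6, C2, S9 and O7 form a ring of five atoms.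

This saddle point and the minima on both sides were optimised at B3LYP-D3(BJ)/def2-SVP in gas phase, and every other level is a single point on those geometries. How high is the barrier at each level? What reaction energy does each level give? By how much does each barrier differ from the one at the level of the geometry? Unless something else is named, an energy here is an electronic energy at B3LYP-D3(BJ)/def2-SVP in the gas phase and a barrier is counted from the reactant at its lowest located minimum.

For the saddle point of this step, the calculation finds that the barrier in electronic energy above the reactant at its lowest located minimum in the gas phase, always with the saddle point and the minima on both sides as optimised at B3LYP-D3(BJ)/def2-SVP, comes to 20.9 kcal/mol at B3LYP-D3(BJ)/def2-SVP, 21.4 kcal/mol at B3LYP/6-31G(d), 28.3 kcal/mol at M06-2X/6-31G(d), 21.6 kcal/mol at PBE0-D3(BJ)/def2-SVP, 27.4 kcal/mol at ωB97X-D/def2-SVP and 22.4 kcal/mol at ωB97X-D/def2-TZVP.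

Now the two ends of the step. The level of the geometry yields a reaction energy that comes to 5.9 kcal/mol between the reactant and the product, each at its lowest located minimum, in electronic energy at B3LYP-D3(BJ)/def2-SVP in the gas phase. Next stands a reaction energy that comes to 2.5 kcal/mol between the reactant and the product, each at its lowest located minimum, in electronic energy at B3LYP/6-31G(d)//B3LYP-D3(BJ)/def2-SVP in the gas phase. The third value is a reaction energy that comes to 9.4 kcal/mol between the reactant and the product, each at its lowest located minimum, in electronic energy at M06-2X/6-31G(d)//B3LYP-D3(BJ)/def2-SVP in the gas phase. The fourth is a reaction energy that comes to 4.1 kcal/mol between the reactant and the product, each at its lowest located minimum, in electronic energy at PBE0-D3(BJ)/def2-SVP//B3LYP-D3(BJ)/def2-SVP in the gas phase. The fifth is a reaction energy that comes to 8.0 kcal/mol between the reactant and the product, each at its lowest located minimum, in electronic energy at ωB97X-D/def2-SVP//B3LYP-D3(BJ)/def2-SVP in the gas phase. The sixth is a reaction energy that comes to -5.5 kcal/mol between the reactant and the product, each at its lowest located minimum, in electronic energy at ωB97X-D/def2-TZVP//B3LYP-D3(BJ)/def2-SVP in the gas phase.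

The barriers can now be set against the level of the geometry, one level at a time. To begin with, going from B3LYP-D3(BJ)/def2-SVP to B3LYP/6-31G(d)//B3LYP-D3(BJ)/def2-SVP, in electronic energy in the gas phase, moves the barrier, counted from the reactant at its lowest located minimum, by 0.5 kcal/mol: the two values count as about the same. Then, going from B3LYP-D3(BJ)/def2-SVP to M06-2X/6-31G(d)//B3LYP-D3(BJ)/def2-SVP, in electronic energy in the gas phase, raises the barrier, counted from the reactant at its lowest located minimum, by 7.4 kcal/mol. In the third comparison, going from B3LYP-D3(BJ)/def2-SVP to PBE0-D3(BJ)/def2-SVP//B3LYP-D3(BJ)/def2-SVP, in electronic energy in the gas phase, moves the barrier, counted from the reactant at its lowest located minimum, by 0.7 kcal/mol: the two values count as about the same. In the fourth, going from B3LYP-D3(BJ)/def2-SVP to ωB97X-D/def2-SVP//B3LYP-D3(BJ)/def2-SVP, in electronic energy in the gas phase, raises the barrier, counted from the reactant at its lowest located minimum, by 6.5 kcal/mol. Finally, going from B3LYP-D3(BJ)/def2-SVP to ωB97X-D/def2-TZVP//B3LYP-D3(BJ)/def2-SVP, in electronic energy in the gas phase, raises the barrier, counted from the reactant at its lowest located minimum, by 1.5 kcal/mol.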